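The bonds to be made and broken in `O=[C:1]([OH:9])[CH:2](O)O>>O[CH2:2]O.O=[C:1]=[O:9]` are these: C2-H9 forms, O9-H9 breaks and C2-C1 breaks. What is called its class here: steps of two public data sets, computed anew, whose bonds form, break and change in order between the same elements and in the same pattern as this one's. The reactant `O=[C:1]([OH:9])[CH:2](O)O` is dihydroxyacetic acid, a chain of two carbon atoms. C1 is the carbon of the carboxylic acid group: it bears a doubly bonded oxygen and the hydroxyl oxygen O9, and O9 carries H9. C2 is the carbon next to it, joined to C1 by a single bond, and it bears two hydroxyl groups and one hydrogen of its own. The doubly bonded oxygen on C1, the two hydroxyl groups on C2 and the hydrogen on C2 stand outside the list of bonds that change, and all of them stay where they are drawn. The hydrogen H9 is the atom that travels: it leaves O9 and arrives on C2, the carbon two bonds away from O9 along the chain. The reacting atoms C2, C1, O9 and H9 form a ring of four atoms at the saddle point. In the same step C2-C1 breaks, the two carbon atoms part, and the one molecule becomes two. C1-O9 rises to a double bond. The products are `O[CH2:2]O`, methanediol, in which C2 bears the former H9 as a new hydrogen beside its two hydroxyl groups and the hydrogen it had, and `O=[C:1]=[O:9]`, carbon dioxide, in which C1 bears two doubly bonded oxygens, O9 among them. Gas phase, electronic energies, barriers from the minimum at the reactant end of the path; the geometries come from B3LYP-D3(BJ)/def2-SVP. This step's barrier is 74.9 kcal/mol at B3LYP/def2-SVP and 74.9 kcal/mol at B3LYP-D3(BJ)/def2-SVP: it moves by 0.0 kcal/mol. Of its class 194 steps are computed alike: for them that move has a median of 0.0 kcal/mol, and eight of ten lie between -0.4 kcal/mol and +0.4 kcal/mol: this step lies inside that span. A small median move, 0.0 kcal/mol: what counts on a next step of this class computed alike is the allowance, 0.4 kcal/mol around the barrier at B3LYP/def2-SVP with the median added: it held in eight of ten or more of these steps. On this step itself 74.9 kcal/mol with the median added gives 74.9 kcal/mol, 0.0 kcal/mol from the 74.9 kcal/mol at B3LYP-D3(BJ)/def2-SVP: within that allowance; with nothing added the two barriers lie 0.0 kcal/mol apart; this step is one of the 194 steps counted.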